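I start with what is drawn, atom by atom. The first molecule is `C[N+:9](=[CH2:4])[N-:8]C(=O)C(F)(F)F`. C4 is a methylene end, carrying two hydrogens and joined by a double bond to N9. N9 bears a methyl group and the formal plus charge. N8 sits next to N9 and bears the formal minus charge. N8 also carries the trifluoroacetyl group, so a carbonyl carbon stands directly on that atom.

The second molecule is `N#CC[C:1]#[CH:2]`. Its triple bond runs between C1 and C2. C2 is the terminal carbon and carries one hydrogen. C1 carries the cyanomethyl arm, a methylene that bears the cyano group.

Now the fork. The first molecule offers the ends C4 and N8. The triple bond offers the ends C1 and C2. I can pair them in two ways, and I write both down.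

Pairing one is `C[N+:9](=[CH2:4])[N-:8]C(=O)C(F)(F)F.N#CC[C:1]#[CH:2]>>C[N:9]1[CH2:4][CH:2]=[C:1](CC#N)[N:8]1C(=O)C(F)(F)F`. Here C4-C2 forms and N8-C1 forms. The carbon with the arm lands on N8, and this path goes by the name substituted carbon at nitrogen.

Pairing two is `C[N+:9](=[CH2:4])[N-:8]C(=O)C(F)(F)F.N#CC[C:1]#[CH:2]>>C[N:9]1[CH2:4][C:1](CC#N)=[CH:2][N:8]1C(=O)C(F)(F)F`. Here C4-C1 forms and N8-C2 forms. The carbon with the arm lands on the methylene carbon C4, and this path goes by the name substituted carbon at carbon.

Each product holds a five-membered ring. C4-N9 drops to a single bond on both paths. The ring of each product keeps one carbon-carbon double bond, between C1 and C2. So the atoms are the same, and the pairing is what differs.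

What would the structures alone suggest? The forecaster reasoned that the trifluoroacetyl group would pull electron density out of N8. It reasoned that the alkyne would then have to feed into the empty orbital of the dipole. The forecaster expected the largest lobe of that empty orbital on C4. The forecaster thought that the arm on C1 would dilute the coefficient of the filled orbital there, leaving the big lobe of the alkyne on C2. Big lobe on big lobe should put C4 on C2 and N8 on C1. The forecaster expected that the substituted carbon at nitrogen path would have the lower barrier.

I turn to energies: the setting, unless another is named: electronic energy, ωB97M-V/def2-TZVP//B3LYP-D3(BJ)/def2-SVP, the gas phase, with a barrier measured from the separated molecules. The blind forecast that the substituted carbon at nitrogen path would have the lower barrier does not hold: the barrier in electronic energy above the separated molecules at ωB97M-V/def2-TZVP//B3LYP-D3(BJ)/def2-SVP in the gas phase on the substituted carbon at nitrogen path, 12.1 kcal/mol, and that on the substituted carbon at carbon path, 11.5 kcal/mol, are about the same.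

I commit to looking at the geometry next. Two bonds form on each path, so I want their lengths and how far each has come. Bond orders are Wiberg bond orders in the IAO basis, at B3LYP-D3(BJ)/def2-SVP.

I take the pairing of C4 with C2. The optimised structure has 2.29 Å for C4-C2 and 2.32 Å for N8-C1 at the transition state of the substituted carbon at nitrogen path. C4-C2 has covered 27% of the way to its product bond order. N8-C1 has covered 20% of the way to its product bond order.

Now the pairing of C4 with C1. Here I find 2.23 Å for C4-C1 and 2.26 Å for N8-C2 at the transition state of the substituted carbon at carbon path. C4-C1 has covered 30% of the way to its product bond order. N8-C2 has covered 24% of the way to its product bond order.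

I set the two barriers side by side once more. The barrier in electronic energy above the separated molecules at ωB97M-V/def2-TZVP//B3LYP-D3(BJ)/def2-SVP in the gas phase of the substituted carbon at carbon path and that of the substituted carbon at nitrogen path lie 0.6 kcal/mol apart, which counts as about the same. Where does that leave the fork? The substituted carbon at carbon path and the substituted carbon at nitrogen path lie too close to name a winner.

I ask next where each saddle point stands along its path. The transition state is early in both paths.

I move on to the two products. The reaction energy in electronic energy between the separate, relaxed molecules of the two sides at ωB97M-V/def2-TZVP//B3LYP-D3(BJ)/def2-SVP in the gas phase on the substituted carbon at carbon path, -60.2 kcal/mol, is higher than that on the substituted carbon at nitrogen path, -61.7 kcal/mol.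

One more pair of barriers remains for me to read. The barrier in electronic energy above the separated molecules at B3LYP-D3(BJ)/def2-SVP in the gas phase on the substituted carbon at nitrogen path, 6.3 kcal/mol, and that on the substituted carbon at carbon path, 5.4 kcal/mol, are about the same.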